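The diene `Cl[C:9]1=[CH:8]C[CH:5]=[CH:1]1` carries a chlorine on C9, one of its two inner carbons, and C9 stands next to the terminus C8. The termini C5 and C8 each bear one hydrogen. The aldehyde partner of the propyl member is `CCC[CH:2]=[O:4]`, and that of the difluoromethyl member is `FC(F)[CH:2]=[O:4]`. The propyl member runs as `Cl[C:9]1=[CH:8]C[CH:5]=[CH:1]1.CCC[CH:2]=[O:4]>>CCC[C@@H:2]1[C@@H:5]2C[C@@H:8]([C:9](Cl)=[CH:1]2)[O:4]1`, and the difluoromethyl member differs from it in one group alone. Two bonds form, C5-C2 and C8-O4, and in both members the reacting atoms make a ring of six atoms at an exo transition state. As drawn, C1-C9 rises to a double bond, while C5-C1, C9-C8 and C2-O4 each drop to a single bond. The varied group stands directly on C2, an atom that gains one of the new bonds.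

The forecaster reasoned that the two fluorines would pull electron density out of the carbonyl and make C2 a better electrophile. The propyl group was expected to act as a mild donor and leave C2 less willing to accept the diene's electrons. The forecaster concluded that the difluoromethyl aldehyde would react with the lower barrier, and that the gap would be more than marginal.

Energies are given in electronic energy at ωB97M-V/def2-TZVP//B3LYP-D3(BJ)/def2-SVP in the gas phase and a barrier is counted from the separated molecules, unless something else is named. On the direction of the effect, the blind forecast that the difluoromethyl member would have the lower barrier holds: the barrier in electronic energy above the separated molecules at ωB97M-V/def2-TZVP//B3LYP-D3(BJ)/def2-SVP in the gas phase for the propyl member, 24.2 kcal/mol, is higher than that for the difluoromethyl member, 16.3 kcal/mol. The blind forecast of 4.0 kcal/mol for the gap by which the difluoromethyl member would lie below the other, both barriers taken in electronic energy above the separated molecules at ωB97M-V/def2-TZVP//B3LYP-D3(BJ)/def2-SVP in the gas phase, came out 3.9 kcal/mol too small. In the calculation, the barrier in electronic energy above the separated molecules at ωB97M-V/def2-TZVP//B3LYP-D3(BJ)/def2-SVP in the gas phase of the propyl member lies 7.9 kcal/mol above that of the difluoromethyl member.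

The two transition states come next. Bond orders are Wiberg bond orders in the IAO basis, at B3LYP-D3(BJ)/def2-SVP. The transition state is central in both members. The varied group stands on C2. The bond to ask about next is C5-C2, with C8-O4 beside it. The two members are about the same in the mean share of their change in bond order that the two forming bonds have made, the share of its change in bond order that C5-C2 has made and the share of its change in bond order that C8-O4 has made, all at the transition state. At the transition state of the difluoromethyl member, C5-C2 is further along than C8-O4. On how evenly the two forming bonds change, the synchronicity at the transition state of the propyl member, 0.82, is larger than that at the transition state of the difluoromethyl member, 0.76.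

The step ends at `CCC[C@H]1O[C@H]2C[C@@H]1C=C2Cl` for the propyl member and at `FC(F)[C@H]1O[C@H]2C[C@@H]1C=C2Cl` for the difluoromethyl member. The reaction energy in electronic energy between the separate, relaxed molecules of the two sides at ωB97M-V/def2-TZVP//B3LYP-D3(BJ)/def2-SVP in the gas phase for the difluoromethyl member, -18.2 kcal/mol, is lower than that for the propyl member, -10.9 kcal/mol. With the energies of the optimised geometries themselves, the barrier in electronic energy above the separated molecules at B3LYP-D3(BJ)/def2-SVP in the gas phase for the propyl member, 20.5 kcal/mol, is higher than that for the difluoromethyl member, 10.9 kcal/mol.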